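Look at the reaction as drawn, `c1ccc([C:7]#[N+:3][CH2-:8])cc1.COCC[C:6]#[CH:9]>>COCC[C:6]1=[CH:9][C:7](c2ccccc2)=[N:3][CH2:8]1`, and start with what stands on the reacting atoms. What does C7 carry? A phenyl ring, joined directly to it, and on its other side N3. What does C8 carry? Two hydrogens and the formal negative charge, and besides those hydrogens it is bonded to N3, the atom with the formal positive charge. The ylide `[CH2-:8][N+:3]#[C:7]c1ccccc1` is therefore a chain of three atoms, C7, N3 and C8, with a phenyl group at one end and a methylene end at the other. Now turn to the alkyne `[CH:9]#[C:6]CCOC`. What is on C9? One hydrogen: this is the terminal carbon of the triple bond. And on C6? The side chain: two methylene groups in a row, then an oxygen, then a methyl group. You can read that as a methoxy group on the second methylene, and neither reacting alkyne carbon bears the oxygen directly.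

As drawn, from left to right, this step is a 1,3-dipolar cycloaddition of a nitrile ylide to an alkyne.

Which bonds have to form? Two, and the labels tell you which atoms pair up. C7-C9 forms, joining the carbon with the phenyl ring to the carbon with the hydrogen. C8-C6 forms, joining the methylene end to the carbon with the side chain. Does anything break as drawn? Every atom keeps the neighbours it had, and the two new bonds come on top. What changes between atoms that stay bonded? C9-C6 is a triple bond in the alkyne and a double bond in the product `COCCC1=CC(c2ccccc2)=NC1`. The carbon-nitrogen link at the phenyl-bearing end is drawn triple in the ylide and double in the product.

Now count round the product's ring: C6, C9, C7, N3, C8, five atoms in all. The phenyl ring stays on C7, the hydrogen on C9 and the side chain on C6. C8 is now a ring methylene between N3 and C6. What has become of the formal charges on N3 and C8? The product, as drawn, bears none.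

At B3LYP-D3(BJ)/def2-SVP in the gas phase: electronic energies, counted from the complex of the two partners; a bond's progress is the share made of its change in Wiberg bond order between the path's two ends. 11.1 kcal/mol is the barrier, -89.4 kcal/mol the reaction energy. The saddle point has C7-C9 at 2.44 Å (bond order 0.21) and C8-C6 at 2.52 Å (bond order 0.20). On the mean the two forming bonds have come 19% of their way at the saddle point; the 207 steps of its class computed alike show a median of 19%, eight of ten between 16% and 20%: this step lies at that median. Up to a reaction energy of -86.8 kcal/mol, their median, these steps make up the more downhill half, with saddle points at a median of 18%; the other half at 19%: within a point of each other: in this class the two halves do not part; this step is of the more downhill half. Three classes, computed alike and ordered by their median reaction energies, each with that median and, behind it, the median of how far the bonds have come at its saddle points: this step's class, 207 steps: -86.8 kcal/mol, 19%; a 1,3-dipolar cycloaddition of a nitrile sulfide to a carbonyl group, 66 steps: -23.5 kcal/mol, 32%; a 1,5-shift of a silyl group between the two oxygens of a silyl enol ether of a 1,3-dicarbonyl compound, 49 steps: +0.7 kcal/mol, 50%. In this step's class the bonds have come within 3 points of the class's median in eight of ten or more of the steps: so much to allow for on a next step of the class. At the more reliable ωB97M-V/def2-TZVP the median reaction energy for the 1,3-dipolar cycloaddition of a nitrile sulfide to a carbonyl group would be about -36 kcal/mol in place of -23.5 kcal/mol.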